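Notes to self on this step, to reread later: `O=[S@:2]1[CH2:8][CH:6]=[CH:4][C@H:7](c2cccc(F)c2)[O:9]1>>O=[S:2]=[O:9].Fc1cccc(/[CH:7]=[CH:4]/[CH:6]=[CH2:8])c1`.

The forecaster's first thought was that the ring would open in a single event, with C7-O9 and C8-S2 both partly broken at one transition state. It reasoned that six electrons would move around a cycle.

As drawn, from left to right, this step is a retro-hetero-Diels-Alder loss of sulfur dioxide from a sultine to a diene.

Before going on, here is what the drawing itself gives. The ring has six atoms: S2, C8, C6, C4, C7 and O9. S2 carries a second oxygen outside the ring and is bonded to the methylene carbon C8 and to O9. O9 links back to C7, which carries the fluorophenyl ring and a hydrogen. C4 and C6 share the one ring double bond. C8-S2 and C7-O9 are the two bonds that break. On the product side C8-C6 and C4-C7 rise to double bonds, C6-C4 drops to a single bond, and O9-S2 rises to a double bond, which leaves sulfur dioxide and an aryl diene. The two breaking bonds join different atoms: one is a carbon-oxygen bond at the aryl-bearing carbon, the other a carbon-sulfur bond at the methylene.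

The forecaster reasoned that positive charge developing at C7 would spread into the fluorophenyl ring as C7-O9 stretches. It concluded that this should make cleavage of C7-O9 easier. For the other bond the forecaster argued from the plain methylene at C8. It assumed that C8-S2 would start out longer and weaker, and it expected that bond to lengthen as well. From this the forecaster guessed a distance for each bond at the transition state. The forecaster reasoned that a conjugated diene and a small stable molecule should make the step exothermic. It concluded that the transition state should be central and sit around the midpoint of the path. Last, the forecaster expected the benzylic stabilization at C7 to lower the barrier somewhat, and it guessed a value on that footing.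

Now the calculation, one item at a time, geometry before energy. Start with the carbon-sulfur bond. The optimised structures give C8-S2 at 1.85 Å at the reactant end of the path and C8-S2 at 2.18 Å at the transition state. The forecast of 2.35 Å for C8-S2 came out 0.17 Å too long.

Next comes the carbon-oxygen bond at the aryl-bearing carbon. Here the path goes from C7-O9 at 1.44 Å at the reactant end of the path to C7-O9 at 1.97 Å at the transition state. The forecast of 2.25 Å for C7-O9 came out 0.28 Å too long.

Lengths are one measure and bond orders are another. Bond orders are Wiberg bond orders in the IAO basis and charges are IAO charges, at B3LYP-D3(BJ)/def2-SVP. The two breaking bonds come in with C8-S2 with a bond order of 0.51 at the transition state and C7-O9 with a bond order of 0.40. Elsewhere in the ring the calculation has C8-C6 with a bond order of 1.30, C4-C7 with a bond order of 1.29 and C6-C4 with a bond order of 1.54. The ring sulfur-oxygen link shows O9-S2 with a bond order of 1.08.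

Now the charges on the sulfur dioxide fragment, each beside its reactant value. The ring oxygen shows O9 with a charge of -0.57 e at the reactant end of the path and O9 with a charge of -0.68 e at the transition state. The sulfur atom shows S2 with a charge of 1.25 e at the reactant end of the path and S2 with a charge of 1.26 e at the transition state.

How far have the breaking bonds come? C8-S2 has covered 43% of the way to its product bond order, and C7-O9 has covered 57% of the way to its product bond order. On average the two breaking bonds stand at 50% of their change in bond order. The pair has a synchronicity of 0.85 at the transition state. As for the place of the transition state along the path, the blind forecast that the transition state would be central holds: this is a central transition state.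

What remains is the height of the climb, the one energy in these notes. Barriers are counted from the reactant at its lowest located minimum; unless something else is named they are given in electronic energy, in the gas phase, at ωB97M-V/def2-TZVP//B3LYP-D3(BJ)/def2-SVP. The calculation gives a 21.5 kcal/mol barrier in electronic energy above the reactant at its lowest located minimum at ωB97M-V/def2-TZVP//B3LYP-D3(BJ)/def2-SVP in the gas phase. The blind forecast of 27.0 kcal/mol for the barrier in electronic energy above the reactant at its lowest located minimum at ωB97M-V/def2-TZVP//B3LYP-D3(BJ)/def2-SVP in the gas phase came out 5.5 kcal/mol too high.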